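On seeing the structures, the forecaster thought of a four-centre fragmentation in which everything would happen in one cramped motion. The starting material is `CC(C)(C=O)CC#N`, written with labels as `C[C:3](C)([CH:2]=O)[CH2:4][C:1]#N`. C3 is the quaternary carbon: it carries two methyl groups, the formyl carbon C2 and the methylene carbon C4. C4 in turn carries the nitrile carbon C1. The products are `[CH2:4]=[C:3](C)C` and `N#[C:1][CH:2]=O`. To get from one side to the other, C3-C2 breaks, C4-C1 breaks, and C2-C1 forms. C3-C4 rises to a double bond. The formyl group ends up attached to the cyano group, and the alkene is set free.

The forecaster pictured the four reacting atoms closing into a small cycle. It reasoned that the new link would have to form across a gap while the nitrile carbon kept its triple bond to nitrogen, so that this carbon would have little room for two partners at once. The forecaster argued that no lone pair and no shifting hydrogen would be there to ease the passage. The two methyl groups were expected to help the emerging alkene somewhat, and the cyano group was expected to take up some negative charge. The forecaster judged that neither effect would open an easy route, so it expected a barrier above those of ordinary pericyclic reactions.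

On geometry, the forecaster mistakenly assumed that the cyano group would already weaken C4-C1 (such a bond to a nitrile carbon is in fact stronger than an ordinary C-C single bond), and so reasoned that this contact should be found stretched at the top of the path. The forecaster thought that the forming contact C2-C1 would sit at a comparable distance. Making and breaking of bonds were expected to be balanced, and the forecaster concluded that the top of the path would lie in the middle between the two ends.

Now to the optimised structures, beginning with the ring itself: the reacting atoms form a ring of four atoms at the saddle point. The new bond comes up for inspection here, and the saddle point shows C2-C1 measuring 1.76 Å at the transition state. On this distance, the forecast of 2.05 Å for C2-C1 is 0.29 Å longer than the calculated value. In the separated formyl cyanide the same link appears as C2-C1 measuring 1.47 Å at the product end of the path.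

The bond to the nitrile carbon starts as C4-C1 measuring 1.46 Å at the reactant end of the path. At the top of the path the calculation finds C4-C1 measuring 2.04 Å at the transition state. The forecast of 2.15 Å for C4-C1 is 0.11 Å longer than the calculated value and counts as a hit.

The remaining breaking bond, the one from the quaternary carbon to the formyl carbon, begins as C3-C2 measuring 1.53 Å at the reactant end of the path. Set against the bond opposite it in the ring, C4-C1 at the transition state, 2.04 Å, is longer than C3-C2, 1.78 Å.

Lengths say where the atoms stand; how much bonding is left between them is a separate question. A word on definitions: the bond orders are of Wiberg's kind, in the IAO basis and the charges are IAO charges, at B3LYP-D3(BJ)/def2-SVP. Counted this way, C2-C1 stands at 60% of its change in bond order at the transition state, and C4-C1 stands at 68% of its change in bond order. For the third one, C3-C2 stands at 39% of its change in bond order. The bond that becomes the alkene has a bond order of 1.21 for C3-C4. As for the course of the whole event, the path runs in one stage, and along the path C3-C2 lags behind C4-C1. The evenness of the changes is expressed by a synchronicity of 0.85 at the transition state. Across the ring, the three forming and breaking bonds have made 56% of their change in bond order on average at the transition state. Regarding the place of the saddle point between the two ends, the blind forecast that the transition state would be central holds: the transition state is central.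

What is left is the price of the step. For the energies, what follows is electronic energy at ωB97M-V/def2-TZVP on geometries from B3LYP-D3(BJ)/def2-SVP in the gas phase wherever nothing else is named, with each barrier counted from the minimum at the reactant end of the path. The fragmentation into alkene and formyl cyanide has a reaction energy in electronic energy between the minima at the two ends of the path at ωB97M-V/def2-TZVP//B3LYP-D3(BJ)/def2-SVP in the gas phase that comes to 30.3 kcal/mol. The climb to the four-membered saddle point comes out as an 87.4 kcal/mol barrier in electronic energy above the minimum at the reactant end of the path at ωB97M-V/def2-TZVP//B3LYP-D3(BJ)/def2-SVP in the gas phase. Concerning that height, the blind forecast of 68.0 kcal/mol for the barrier in electronic energy above the minimum at the reactant end of the path at ωB97M-V/def2-TZVP//B3LYP-D3(BJ)/def2-SVP in the gas phase lies 19.4 kcal/mol under the calculated value.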